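`C[c:2]1[n:8][n:4][cH:10][n:7][n:9]1.[CH2:11]=[CH2:5]`

Look at the ring, class, and start with what the drawing tells you. C2 carries a methyl group and C10 carries a hydrogen. Each of these carbons sits between two ring nitrogens: N8 and N9 beside C2, N4 and N7 beside C10. The two carbons stand opposite each other in the six-membered ring. Here is the step: `C[c:2]1[n:8][n:4][cH:10][n:7][n:9]1.[CH2:11]=[CH2:5]>>C[C@@:2]12[N:8]=[N:4][C@@H:10]([N:7]=[N:9]1)[CH2:5][CH2:11]2`.

The step drawn here, read from left to right, is a Diels-Alder reaction of an azine with an alkene.

Which bonds must change? Two bonds form, C2-C11 and C10-C5, and C11-C5 drops to a single bond. In the drawn product, N8-N4 and N9-N7 are double bonds.

What would you predict from the structures alone? The forecaster reasoned that the methyl group would make C2 slightly less electrophilic and slightly shielded. It expected C10 to be the more exposed carbon, so C10-C5 should change before C2-C11. The forecaster thought both partners too unpolarized for an intermediate, so the path should pass a single saddle point in one stage. The forecaster reasoned that the step would release a large amount of energy, so the saddle should come early. The forecaster inferred its barrier from two points: a nitrogen-rich ring should be a very willing acceptor, and a small alkene should be a ready partner.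

Now walk along the path with me. The level is B3LYP-D3(BJ)/def2-SVP in the gas phase and the energies are given in electronic energy, unless something else is named; a barrier is counted from the complex of the two partners. By bond order is meant the Wiberg bond order in the IAO basis, by charge the IAO charge. Watch the pairs C2 and C11, C10 and C5: 2% into the stretch of the path in which the bonds change, the electronic energy at B3LYP-D3(BJ)/def2-SVP in the gas phase stands at 4.2 kcal/mol above the complex of the two partners; C2-C11 is 2.64 Å long (bond order 0.06), C10-C5 is 2.63 Å long (0.06).

Where does the transition state lie? The transition state lies at 51% of the stretch of the path in which the bonds change.

How high is the climb to it? The calculation finds a 15.7 kcal/mol barrier in electronic energy above the complex of the two partners at ωB97M-V/def2-TZVP//B3LYP-D3(BJ)/def2-SVP in the gas phase. The path's own profile has a 13.3 kcal/mol barrier in electronic energy above the complex of the two partners at B3LYP-D3(BJ)/def2-SVP in the gas phase. The blind forecast of 21.0 kcal/mol for the barrier in electronic energy above the complex of the two partners at B3LYP-D3(BJ)/def2-SVP in the gas phase lies 7.7 kcal/mol over the calculated value.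

How many stages does the path have? The blind forecast that the path would run in one stage holds: the path runs in one stage.

Look again at the same two pairs of carbons: 51% into the stretch of the path in which the bonds change, the electronic energy at B3LYP-D3(BJ)/def2-SVP in the gas phase stands at 13.3 kcal/mol above the complex of the two partners; C2-C11 is 2.17 Å long (bond order 0.35), C10-C5 is 2.13 Å long (0.37).

Do these two bonds change together or one after the other? C10-C5 and C2-C11 are about equally far along at the transition state. On the sequence of the two bonds: the blind forecast that C10-C5 would change before C2-C11 along the path stays open: the calculation does not settle it. As for where the saddle sits, the blind forecast that the transition state would be early holds: the two forming bonds have made 37% of their change in bond order at the transition state, on average: by that measure (under 40% early, over 60% late) it is early; where it lies on the way, in per cent of the stretch, is another measure.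

And from here? At 51% of the stretch of the path in which the bonds change the path is not yet at its end: the energy there lies 33.5 kcal/mol above the minimum at the product end of the path. The step as a whole comes with a -20.2 kcal/mol reaction energy in electronic energy between the minima at the two ends of the path at B3LYP-D3(BJ)/def2-SVP in the gas phase.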